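What is on hand at the reactant end, where every bond is still as drawn? One partner is `FC(F)(F)[C:5]#[N+:3][O-:4]`, a chain in which the trifluoromethyl group sits on C5, C5 is triply bonded to N3, and N3 carries the positive formal charge next to the negatively charged O4. The other partner is `O=C1C=C(Cl)C(=O)[CH:1]=[CH:9]1`, a six-membered ring with two carbonyl groups, a chlorine on one of its ring double bonds, and two hydrogen-bearing carbons, C1 and C9, at the other ring double bond. The product is `O=C1C=C(Cl)C(=O)[C@H:1]2[O:4][N:3]=[C:5](C(F)(F)F)[C@@H:9]12`.

Comparing the drawings tells which bonds have to change. C5-C9 forms and O4-C1 forms. C5-N3 drops to a double bond and C9-C1 drops to a single bond. The five atoms C5, N3, O4, C1 and C9 end up in a new ring fused to the old one, and the reacting atoms form a ring of five atoms at the transition state.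

The drawings leave several things open, and I will take none of them on trust. How high is the climb? Where on the path does the top lie? Does the path run through in one go or pause on the way? How far has each of the two new bonds come at a given point?

Two conventions have to be settled to make any number readable. For the energies, the level is B3LYP-D3(BJ)/def2-SVP in the gas phase and the energies are given in electronic energy, unless something else is named; a barrier is counted from the complex of the two partners. For the bonds, by bond order is meant the Wiberg bond order in the IAO basis.

Now to the start of the stretch. What needs to be known there is how far apart C5 and C9, and O4 and C1, stand, and what the energy is. According to the calculation, at 3% of the stretch of the path in which the bonds change the electronic energy at B3LYP-D3(BJ)/def2-SVP in the gas phase is 6.4 kcal/mol above the complex of the two partners, with C5-C9 at 2.54 Å (bond order 0.06), O4-C1 at 2.66 Å (0.05).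

The next thing to ask is where the top comes. On this the computed path is plain: the transition state comes at 34% of the stretch of the path in which the bonds change. And measured on the bonds themselves, judged by how far the bond changes have come, the transition state is early.

How high is that top? The computed path has a 12.0 kcal/mol barrier in electronic energy above the complex of the two partners at B3LYP-D3(BJ)/def2-SVP in the gas phase. A sceptic wants a second opinion on the same geometry, and that opinion is a 15.1 kcal/mol barrier in electronic energy above the complex of the two partners at ωB97M-V/def2-TZVP//B3LYP-D3(BJ)/def2-SVP in the gas phase.

Is there any pause on the way across? As to the form of the profile, the path has a single stage.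

Then each new bond on its own. For the carbon-carbon bond, C5-C9 reaches half of its change at 45% of the stretch of the path in which the bonds change. For the carbon-oxygen bond, O4-C1 reaches half of its change at 60% of that stretch.

What remains is a look at the product side of the top, again at both distances, both bond orders and the energy. There, at 73% of the stretch of the path in which the bonds change the electronic energy at B3LYP-D3(BJ)/def2-SVP in the gas phase is 7.4 kcal/mol below the complex of the two partners, with C5-C9 at 1.66 Å (bond order 0.85), O4-C1 at 1.99 Å (0.58).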